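The step `CO[C:7](=O)[C@@:6]1(C)[CH:4]=[CH:8][C:5](C(F)(F)F)=[CH:1]1>>CO[C:7](=O)[C@@H:4]1[C:6](C)=[CH:1][C:5](C(F)(F)F)=[CH:8]1` starts from a five-membered ring in which C6 carries a methyl group and the ester carbon C7. C4 and C1 are the ring neighbours of C6, and the trifluoromethyl group stands on C5. As drawn, from left to right, this step is a [1,5]-sigmatropic shift of an acyl group around a cyclopentadiene ring. C7-C4 forms and C7-C6 breaks in the same step. C6-C1 rises to a double bond, C8-C5 rises to a double bond, C4-C8 drops to a single bond and C5-C1 drops to a single bond.

The forecaster reasoned that a carbonyl-type group should migrate readily because its electrophilic carbon can accept electron density from the ring during the bridging. It expected the trifluoromethyl group on C5 to raise the barrier modestly, and it thought the methyl group on C6 would help a little. For the reaction energy, the forecaster reasoned that a methyl group on a double bond should stabilize the product, and it expected the product to lie somewhat below the reactant.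

The setting, unless another is named: electronic energy, ωB97M-V/def2-TZVP//B3LYP-D3(BJ)/def2-SVP, the gas phase, with a barrier measured from the reactant at its lowest located minimum. The calculation gives a barrier of 30.1 kcal/mol above the reactant at its lowest located minimum, in electronic energy at ωB97M-V/def2-TZVP//B3LYP-D3(BJ)/def2-SVP in the gas phase. The blind forecast of 24.0 kcal/mol for the barrier in electronic energy above the reactant at its lowest located minimum at ωB97M-V/def2-TZVP//B3LYP-D3(BJ)/def2-SVP in the gas phase proved 6.1 kcal/mol too low.

With zero-point energy included, the climb shows a barrier of 28.7 kcal/mol above the reactant at its lowest located minimum, in electronic energy with zero-point energy at ωB97M-V/def2-TZVP//B3LYP-D3(BJ)/def2-SVP in the gas phase. Enthalpy gives a barrier of 28.6 kcal/mol above the reactant at its lowest located minimum, in enthalpy at ωB97M-V/def2-TZVP//B3LYP-D3(BJ)/def2-SVP in the gas phase. Free energy brings a barrier of 29.4 kcal/mol above the reactant at its lowest located minimum, in free energy (harmonic, 1 atm) at ωB97M-V/def2-TZVP//B3LYP-D3(BJ)/def2-SVP in the gas phase. The treatment of low modes after Grimme gives each vibration an entropy between that of a harmonic oscillator and that of a free rotor, closer to the rotor the softer the vibration, while zero-point energy and enthalpy stay harmonic. That treatment yields a barrier of 29.0 kcal/mol above the reactant at its lowest located minimum, in free energy (low modes after Grimme, 1 atm) at ωB97M-V/def2-TZVP//B3LYP-D3(BJ)/def2-SVP in the gas phase. A change of standard state brings a barrier of 29.4 kcal/mol above the reactant at its lowest located minimum, in free energy (harmonic, 1 M) at ωB97M-V/def2-TZVP//B3LYP-D3(BJ)/def2-SVP in the gas phase.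

The geometries stay fixed for the next comparison. Level after level on the same structures (the saddle point and the minima on both sides, from B3LYP-D3(BJ)/def2-SVP), the barrier in electronic energy above the reactant at its lowest located minimum in the gas phase reads 27.8 kcal/mol at B3LYP-D3(BJ)/def2-SVP, 28.1 kcal/mol at B3LYP-D3(BJ)/6-31G(d), 30.1 kcal/mol at ωB97X-D/6-311+G(d,p), 29.8 kcal/mol at ωB97X-D/def2-TZVP and 30.1 kcal/mol at ωB97M-V/def2-TZVP.

Solvent comes last. Going from the gas phase to the SMD (solvation model based on density) continuum model of acetonitrile at B3LYP-D3(BJ)/def2-SVP, in electronic energy, moves the barrier, counted from the reactant at its lowest located minimum, by 0.2 kcal/mol: the two values count as about the same.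

The path has a reaction energy that comes to -2.6 kcal/mol between the minima at the two ends of the path, in electronic energy at ωB97M-V/def2-TZVP//B3LYP-D3(BJ)/def2-SVP in the gas phase. The separate minima give a reaction energy that comes to -3.0 kcal/mol between the reactant and the product, each at its lowest located minimum, in electronic energy at ωB97M-V/def2-TZVP//B3LYP-D3(BJ)/def2-SVP in the gas phase. The blind forecast of -3.0 kcal/mol for the reaction energy in electronic energy between the reactant and the product, each at its lowest located minimum at ωB97M-V/def2-TZVP//B3LYP-D3(BJ)/def2-SVP in the gas phase proved exactly right, which counts as a hit.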